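`[N-:3]=[N+:1]=[O:9].C/[CH:8]=[CH:6]/OC(F)(F)F`

Two bonds have to be made, O9-C8 and N3-C6, and the drawing breaks none outright: `[N-:3]=[N+:1]=[O:9].C/[CH:8]=[CH:6]/OC(F)(F)F>>C[C@@H:8]1[O:9][N:1]=[N:3][C@H:6]1OC(F)(F)F`. As drawn, from left to right, this step is a 1,3-dipolar cycloaddition of nitrous oxide to an alkene. Nitrous oxide is drawn as a chain of three atoms: N1 in the middle carries the positive charge, N3 at one end carries the negative charge, and O9 at the other end is doubly bonded to N1. In the alkene, C8 and C6 share the double bond and each has one hydrogen; C8 carries a methyl group, C6 carries an oxygen that holds a trifluoromethyl group, and these two substituents stand trans. O9 is the end that joins the methyl-bearing carbon, and N3 is the end that joins the carbon with the oxygen substituent. O9-N1 drops to a single bond, and C8-C6 drops to a single bond. The product is a neutral five-membered ring of O9, N1, N3, C6 and C8, in which C8 now bears O9 and C6 now bears N3, each as a defined stereocentre. Both barriers are electronic energies in the gas phase, counted from the separated molecules, on geometries from B3LYP-D3(BJ)/def2-SVP. At B3LYP-D3(BJ)/def2-SVP this step's barrier is 27.6 kcal/mol, at ωB97M-V/def2-TZVP 33.0 kcal/mol: a move by +5.4 kcal/mol. In its class 284 steps are computed alike, median move +5.4 kcal/mol; the middle eight tenths reach from +4.5 kcal/mol to +6.1 kcal/mol: this step lies inside that span. The barrier at ωB97M-V/def2-TZVP of a next step computed alike is estimated by its barrier at B3LYP-D3(BJ)/def2-SVP with the class's median added, give or take 0.9 kcal/mol: the sum lay that near in eight of ten or more of the steps counted. This step's own barriers, 27.6 kcal/mol at B3LYP-D3(BJ)/def2-SVP and 33.0 kcal/mol at ωB97M-V/def2-TZVP, differ by 5.4 kcal/mol; once the median is added the distance is 0.0 kcal/mol (the sum: 33.0 kcal/mol): within the allowance. This step belongs to the 284 steps counted.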